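The bonds to be made and broken are read off the labelled reaction `c1ccc([C:3]2=[CH:9][C:6](=[O:8])[C:10](=[O:2])[O:7]2)c(-c2ccncc2)c1>>c1ccc([C:3]([CH:9]=[C:6]=[O:8])=[O:7])c(-c2ccncc2)c1.[C-:10]#[O+:2]`. The step drawn here, read from left to right, is a loss of carbon monoxide from a furan-2,3-dione to an alpha-oxoketene.

Two bonds break, O7-C10 and C10-C6, and these are the two ring bonds of C10. No bond forms between atoms that are unconnected in the reactant: each new multiple bond lies along a connection already drawn there. The reactant is a five-membered ring of C3, C9, C6, C10 and O7, with O7 as its one ring oxygen. C3 and C9 share the ring's carbon-carbon double bond, while C6 carries O8 and C10 carries O2, each as a carbonyl oxygen. With its two ring bonds gone, C10 stands apart with O2 as a separate diatomic molecule, drawn with a formal negative charge on C10 and a formal positive charge on O2. C10-O2, a double bond on the reactant side, is drawn as a triple bond on the product side. The other product is an open chain. In it, O7-C3 rises to a double bond, giving a ketone carbonyl. C9-C3 drops to a single bond. C6-C9 rises to a double bond, and C9, C6 and O8 make up the ketene unit. C9 bears one hydrogen, and C6 and C10 bear none. C3 bears a benzene ring, and the ring carbon next to the point of attachment carries a pyridine ring, joined through the carbon opposite its nitrogen.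

The level is B3LYP-D3(BJ)/def2-SVP in the gas phase, for geometries and harmonic frequencies too; a reaction energy here is the product side's energy less the reactant side's, taken between the separate, relaxed molecules of the two sides; throughout this class one molecule becomes two; each species counts as an ideal gas at 1 atm, 298.15 K. In electronic energy the reaction energy is 21.4 kcal/mol, in free energy 6.0 kcal/mol: this step's correction comes to -15.4 kcal/mol. One molecule ends as two, so vibration has turned into free motion: the entropy term alone comes to -12.5 kcal/mol; beside the entropy term stands -2.9 kcal/mol of zero-point energy and thermal enthalpy. Whatever the class, over 8,144 computed steps in which one molecule becomes two, the largest with 24 non-hydrogen atoms, the median of the corrections is -15.1 kcal/mol and four in five fall between -17.1 kcal/mol and -13.3 kcal/mol; a step of an unknown class can go by this: take 15.1 kcal/mol off its electronic reaction energy, give or take 2.0 kcal/mol. That margin comes from the steps counted, most of which lose a small molecule, and does not hold for every class: many steps that split a molecule take off about 18 kcal/mol. The 350 steps counted for this class have their median correction at -15.7 kcal/mol, and four in five of the corrections lie between -16.2 kcal/mol and -14.9 kcal/mol; the step told here stands inside that range. With the class known, take 15.7 kcal/mol off a further step's electronic reaction energy to get the one in free energy, with a margin of 0.8 kcal/mol, that range's farthest reach from its median; neither margin says how accurate a reaction energy is at this level: each measures the spread of the correction. On this step, by the count of molecules alone, 21.4 kcal/mol less 15.1 kcal/mol gives 6.3 kcal/mol, 0.3 kcal/mol from the computed 6.0 kcal/mol: inside the count's margin of 2.0 kcal/mol. Worked with the class's median, 21.4 kcal/mol less 15.7 kcal/mol comes to 5.7 kcal/mol, 0.3 kcal/mol from the computed 6.0 kcal/mol, inside the class's margin of 0.8 kcal/mol; on this step neither rule is the closer. B3LYP-D3(BJ)/def2-SVP puts this step's electronic reaction energy too high: on the same geometries ωB97M-V/def2-TZVP gives +13.3 kcal/mol. In free energy that makes -2.1 kcal/mol, which is downhill, not uphill.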